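`CC/[N:5]=[C:3](\C)[O:7][C:9](=O)COC(C)=O`

Student: If the group on C9 is changed from 4-bromophenyl to acetoxymethyl, what happens to the barrier for moving that acyl group from O7 to N5?

Tutor: Begin with what the drawing shows. In `CC/[N:5]=[C:3](\C)[O:7][C:9](=O)COC(C)=O`, N5 carries an ethyl group and a double bond to C3, C3 carries a methyl group and O7, and O7 is bonded to the carbonyl carbon C9. C9 also bears a methylene that carries an acetate ester. The partner molecule, `CC/[N:5]=[C:3](\C)[O:7][C:9](=O)c1ccc(Br)cc1`, has the same atoms up to C9, and on C9 it bears a 4-bromophenyl ring. For the acetoxymethyl member the step is drawn as `CC/[N:5]=[C:3](\C)[O:7][C:9](=O)COC(C)=O>>CC[N:5]([C:3](C)=[O:7])[C:9](=O)COC(C)=O`. N5-C9 forms and O7-C9 breaks, C3-N5 drops to a single bond and C3-O7 rises to a double bond. The varied group sits directly on C9, the one atom shared by both of those bonds.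

What would one expect from the structures alone? The forecaster reasoned that the aryl ring would be conjugated with the carbonyl and would make C9 a poorer target for N5. That conjugation should be given up as C9 turns tetrahedral. The para bromine was thought to do little to offset this. The forecaster argued that the oxygen next door in the acetoxymethyl group would withdraw inductively and make C9 more inviting. It expected the acetoxymethyl member to have the lower barrier, and it guessed a size for the gap.

Energies are given in electronic energy at ωB97M-V/def2-TZVP//B3LYP-D3(BJ)/def2-SVP in the gas phase and a barrier is counted from the reactant at its lowest located minimum, unless something else is named. The blind forecast that the acetoxymethyl member would have the lower barrier holds: the barrier in electronic energy above the reactant at its lowest located minimum at ωB97M-V/def2-TZVP//B3LYP-D3(BJ)/def2-SVP in the gas phase for the 4-bromophenyl member, 21.5 kcal/mol, is higher than that for the acetoxymethyl member, 18.3 kcal/mol. As for the size of the gap, the blind forecast of 3.0 kcal/mol for the gap by which the acetoxymethyl member would lie below the other, both barriers taken in electronic energy above the reactant at its lowest located minimum at ωB97M-V/def2-TZVP//B3LYP-D3(BJ)/def2-SVP in the gas phase, came out 0.2 kcal/mol too small, which counts as a hit. Between the two members, the barrier in electronic energy above the reactant at its lowest located minimum at ωB97M-V/def2-TZVP//B3LYP-D3(BJ)/def2-SVP in the gas phase of the 4-bromophenyl member lies 3.2 kcal/mol above that of the acetoxymethyl member.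

Now look at each transition state in turn. Before reading them, note that the charges are IAO charges and the bond orders are of Wiberg's kind, in the IAO basis, at B3LYP-D3(BJ)/def2-SVP. Take the bond that forms at C9 and the bond that breaks there: O7-C9 and N5-C9 are about equally far along at the transition state of the acetoxymethyl member. O7-C9 and N5-C9 are about equally far along at the transition state of the 4-bromophenyl member. Along the path, the transition state is central in both members. Then comes O7, the atom the acyl group departs from, with a charge of -0.41 e on O7 at the transition state of the acetoxymethyl member and a charge of -0.43 e on O7 at the transition state of the 4-bromophenyl member. For the remaining measures of these saddle points, the two members are about the same in the mean share of their change in bond order that the two forming and breaking bonds have made, the charge on N5, the charge on C9 and the synchronicity, all at the transition state.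

Now go to the end of the step, where the imide stands. There, the reaction energy in electronic energy between the reactant and the product, each at its lowest located minimum at ωB97M-V/def2-TZVP//B3LYP-D3(BJ)/def2-SVP in the gas phase for the acetoxymethyl member, -18.0 kcal/mol, is lower than that for the 4-bromophenyl member, -12.5 kcal/mol. Finally, compare the barriers on the level that supplied the geometries: the barrier in electronic energy above the reactant at its lowest located minimum at B3LYP-D3(BJ)/def2-SVP in the gas phase for the 4-bromophenyl member, 20.5 kcal/mol, is higher than that for the acetoxymethyl member, 15.9 kcal/mol.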